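Two bonds have to be made and one broken in `CO[B:4](OC)[CH2:9]/[CH:6]=[CH:2]\C.FC(F)(F)[CH:1]=[O:3]>>CO[B:4](OC)[O:3][C@H:1](C(F)(F)F)[C@H:2](C)[CH:6]=[CH2:9]`: C2-C1 and B4-O3 form, and C9-B4 breaks. The step drawn here, read from left to right, is an allylboration of an aldehyde.

Take the drawing atom by atom. In the boron compound, B4 carries two methoxy groups and the methylene carbon C9. C9 is joined to C6, and C6 is double-bonded to C2, the carbon with the methyl group. In the aldehyde, C1 carries the trifluoromethyl group and is double-bonded to O3. In the product, B4 is bonded to O3, and C2, still with its methyl group, is bonded to C1. The drawing changes elsewhere too: C2-C6 drops to a single bond, C6-C9 rises to a double bond, and O3-C1 drops to a single bond. At the saddle point the reacting atoms form a ring of six atoms, a boat.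

That saddle point and the minima on both sides were optimised at B3LYP-D3(BJ)/def2-SVP in the gas phase, and every other level here is a single point on those geometries. For someone reading this step, two questions are open. How high is the barrier at the level of the geometry? And how far does the number differ at other levels?

Barriers are counted from the separated molecules; unless something else is named they are given in electronic energy, in the gas phase, at B3LYP-D3(BJ)/def2-SVP. On that basis the step needs a barrier in electronic energy above the separated molecules at B3LYP-D3(BJ)/def2-SVP in the gas phase that comes to 5.5 kcal/mol. Over the whole step there is a reaction energy in electronic energy between the separate, relaxed molecules of the two sides at B3LYP-D3(BJ)/def2-SVP in the gas phase that comes to -54.8 kcal/mol.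

Begin the other levels with the dispersion term, which B3LYP/def2-SVP leaves out. There the step needs a barrier in electronic energy above the separated molecules at B3LYP/def2-SVP//B3LYP-D3(BJ)/def2-SVP in the gas phase that comes to 14.7 kcal/mol. Over the whole step there is a reaction energy in electronic energy between the separate, relaxed molecules of the two sides at B3LYP/def2-SVP//B3LYP-D3(BJ)/def2-SVP in the gas phase that comes to -48.9 kcal/mol. At B3LYP-D3(BJ)/def2-SVP, in electronic energy, the D3(BJ) dispersion term lowers the barrier, counted from the separated molecules, by 9.2 kcal/mol.

Now put the dispersion term back and change the basis set, which gives B3LYP-D3(BJ)/6-31G(d). Here the step needs a barrier in electronic energy above the separated molecules at B3LYP-D3(BJ)/6-31G(d)//B3LYP-D3(BJ)/def2-SVP in the gas phase that comes to 6.0 kcal/mol. The whole step comes out with a reaction energy in electronic energy between the separate, relaxed molecules of the two sides at B3LYP-D3(BJ)/6-31G(d)//B3LYP-D3(BJ)/def2-SVP in the gas phase that comes to -53.5 kcal/mol. Going from B3LYP-D3(BJ)/def2-SVP to B3LYP-D3(BJ)/6-31G(d)//B3LYP-D3(BJ)/def2-SVP, in electronic energy in the gas phase, moves the barrier, counted from the separated molecules, by 0.5 kcal/mol, which counts as about the same.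

Two further calculations remain. The first of them yields a barrier in electronic energy above the separated molecules at M06-2X/def2-TZVP//B3LYP-D3(BJ)/def2-SVP in the gas phase that comes to 11.9 kcal/mol. For the whole step it yields a reaction energy in electronic energy between the separate, relaxed molecules of the two sides at M06-2X/def2-TZVP//B3LYP-D3(BJ)/def2-SVP in the gas phase that comes to -55.6 kcal/mol. Going from B3LYP-D3(BJ)/def2-SVP to M06-2X/def2-TZVP//B3LYP-D3(BJ)/def2-SVP, in electronic energy in the gas phase, raises the barrier, counted from the separated molecules, by 6.3 kcal/mol.

The second yields a barrier in electronic energy above the separated molecules at ωB97M-V/def2-TZVP//B3LYP-D3(BJ)/def2-SVP in the gas phase that comes to 13.6 kcal/mol. For the whole step it yields a reaction energy in electronic energy between the separate, relaxed molecules of the two sides at ωB97M-V/def2-TZVP//B3LYP-D3(BJ)/def2-SVP in the gas phase that comes to -52.8 kcal/mol. Going from B3LYP-D3(BJ)/def2-SVP to ωB97M-V/def2-TZVP//B3LYP-D3(BJ)/def2-SVP, in electronic energy in the gas phase, raises the barrier, counted from the separated molecules, by 8.1 kcal/mol.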